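Two bonds to make and two to break: that is what you read off `[CH3:5][OH:4].CC(C)(c1cccc(Cl)c1)[CH:8]=[O:9]>>[CH2:5]=[O:4].CC(C)(c1cccc(Cl)c1)[CH2:8][OH:9]`, where H5-C8 and H4-O9 form and H5-C5 and O4-H4 break. The step drawn here, read from left to right, is an uncatalysed transfer of two hydrogens from an alcohol to a carbonyl group.

What are the two molecules? On the left stands methanol, `[CH3:5][OH:4]`, and beside it an aldehyde, `CC(C)([CH:8]=[O:9])c1cccc(Cl)c1`. In methanol, C5 bears three hydrogens, H5 among them, and a single bond to O4, and O4 bears H4. The aldehyde is the partner that takes up both hydrogens. Its carbonyl carbon C8 bears one hydrogen, a double bond to O9 and one carbon neighbour. What sits on that neighbour? Two methyl groups and a benzene ring. The ring has six carbons and carries a chlorine atom meta to the point of attachment.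

Where does each hydrogen go? H5 leaves C5 and ends on C8, and H4 leaves O4 and ends on O9. So one hydrogen passes from carbon to carbon and the other from oxygen to oxygen. Two further bonds change their order: C5-O4 rises to a double bond, and C8-O9 drops to a single bond. The ring, its chlorine and the two methyl groups take no part in these changes.

What is new on the right? Methanol has become formaldehyde, `[CH2:5]=[O:4]`, with C5 bearing two hydrogens and a double bond to O4. The aldehyde has become the alcohol `CC(C)([CH2:8][OH:9])c1cccc(Cl)c1`, with two hydrogens on C8 and the former H4 on O9.

Electronic energies in the gas phase, barriers from the separated molecules; both levels on geometries from B3LYP-D3(BJ)/def2-SVP. At M06-2X/def2-TZVP this step's barrier is 28.9 kcal/mol, at ωB97M-V/def2-TZVP 30.5 kcal/mol: a move by +1.6 kcal/mol. Its class, 92 steps computed alike, has a median of +1.3 kcal/mol for that change, with eight of ten from +0.9 kcal/mol to +1.6 kcal/mol: this step lies at the upper edge of that span. A next step of this class computed alike: its barrier at M06-2X/def2-TZVP plus the class's median, give or take 0.4 kcal/mol, is what to expect at ωB97M-V/def2-TZVP: it held in eight of ten or more of these steps. For this step too the sum came within the allowance: 30.2 kcal/mol, 0.3 kcal/mol from its barrier at ωB97M-V/def2-TZVP; with nothing added the two barriers lie 1.6 kcal/mol apart; this step is one of the 92 steps counted.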